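Exam question: for the step `CC(=O)[C:5]([CH:7]=[CH2:4])=[CH2:2].FC[CH:1]=[O:9]>>CC(=O)[C:5]1=[CH:7][CH2:4][C@@H:1](CF)[O:9][CH2:2]1`, what barrier does each level of theory give on one set of structures, and how far does each value stand from the value at the level of the geometry?

The ring in which the bonds change holds C1, O9, C2, C5, C7 and C4, six atoms at the saddle point, and the shape of this transition state is exo. The step drawn here, read from left to right, is a hetero-Diels-Alder reaction of a diene with a heterodienophile.

In the drawn structures, C1 carries the fluoromethyl group and C5 carries the acetyl group. Two bonds form: C4-C1 joins carbon to carbon, and C2-O9 joins carbon to oxygen. C1-O9 drops to a single bond, as do C5-C2 and C4-C7, while C7-C5 rises to a double bond.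

The saddle point and the minima on both sides were optimised at B3LYP-D3(BJ)/def2-SVP in gas phase, and every other level is a single point on those geometries. How high is the barrier at each level? What reaction energy comes with it? How far does each single point stand from the geometry's own level?

Unless something else is named, an energy here is an electronic energy at B3LYP-D3(BJ)/def2-SVP in the gas phase and a barrier is counted from the separated molecules. The saddle point of the optimisation itself has a barrier of 13.1 kcal/mol at B3LYP-D3(BJ)/def2-SVP in the gas phase, in electronic energy, above the separated molecules. The first single point on it yields a barrier of 19.8 kcal/mol at B3LYP/def2-SVP//B3LYP-D3(BJ)/def2-SVP in the gas phase, in electronic energy, above the separated molecules. A second single point brings a barrier of 11.3 kcal/mol at PBE0-D3(BJ)/def2-SVP//B3LYP-D3(BJ)/def2-SVP in the gas phase, in electronic energy, above the separated molecules. The third, with a second basis set, returns a barrier of 13.7 kcal/mol at PBE0-D3(BJ)/def2-TZVP//B3LYP-D3(BJ)/def2-SVP in the gas phase, in electronic energy, above the separated molecules. The fourth gives a barrier of 18.4 kcal/mol at M06-2X/def2-TZVP//B3LYP-D3(BJ)/def2-SVP in the gas phase, in electronic energy, above the separated molecules.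

Now the reaction energies, in the same order. The optimised minima have a -35.4 kcal/mol reaction energy at B3LYP-D3(BJ)/def2-SVP in the gas phase, in electronic energy, between the separate, relaxed molecules of the two sides. The first single point yields a -30.2 kcal/mol reaction energy at B3LYP/def2-SVP//B3LYP-D3(BJ)/def2-SVP in the gas phase, in electronic energy, between the separate, relaxed molecules of the two sides. The second brings a -44.1 kcal/mol reaction energy at PBE0-D3(BJ)/def2-SVP//B3LYP-D3(BJ)/def2-SVP in the gas phase, in electronic energy, between the separate, relaxed molecules of the two sides. The third returns a -38.7 kcal/mol reaction energy at PBE0-D3(BJ)/def2-TZVP//B3LYP-D3(BJ)/def2-SVP in the gas phase, in electronic energy, between the separate, relaxed molecules of the two sides. The fourth gives a -36.1 kcal/mol reaction energy at M06-2X/def2-TZVP//B3LYP-D3(BJ)/def2-SVP in the gas phase, in electronic energy, between the separate, relaxed molecules of the two sides.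

That leaves the distance of each single point from the geometry's own level. Taking the first of them, from B3LYP-D3(BJ)/def2-SVP to B3LYP/def2-SVP//B3LYP-D3(BJ)/def2-SVP the barrier, counted from the separated molecules, rises by 6.7 kcal/mol; both barriers are in electronic energy in the gas phase. Next, from B3LYP-D3(BJ)/def2-SVP to PBE0-D3(BJ)/def2-SVP//B3LYP-D3(BJ)/def2-SVP the barrier, counted from the separated molecules, falls by 1.8 kcal/mol; both barriers are in electronic energy in the gas phase. For the third single point, from B3LYP-D3(BJ)/def2-SVP to PBE0-D3(BJ)/def2-TZVP//B3LYP-D3(BJ)/def2-SVP the barrier, counted from the separated molecules, moves by 0.6 kcal/mol: the two values count as about the same; both barriers are in electronic energy in the gas phase. Finally, from B3LYP-D3(BJ)/def2-SVP to M06-2X/def2-TZVP//B3LYP-D3(BJ)/def2-SVP the barrier, counted from the separated molecules, rises by 5.3 kcal/mol; both barriers are in electronic energy in the gas phase.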